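The bonds to be made in `Br[C:9]([CH:3]=[CH2:8])=[CH2:7].COC[C:4](C)=[S:1]>>COC[C@@:4]1(C)[CH2:8][CH:3]=[C:9](Br)[CH2:7][S:1]1` are C8-C4 and C7-S1. As drawn, from left to right, this step is a hetero-Diels-Alder reaction of a diene with a thiocarbonyl compound.

Which molecules carry these atoms? The diene `[CH2:8]=[CH:3][C:9](=[CH2:7])Br` is a chain of four carbons, C7, C9, C3 and C8, with its double bonds at C9-C7 and C8-C3. C7 and C8 are its two methylene ends, C3 bears one hydrogen, and C9 bears the bromine. The partner `COC[C:4](C)=[S:1]` has its double bond between C4 and S1, and C4 bears a methyl group and a methoxymethyl group.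

What has to be broken? No single bond breaks; the change lies in the double bonds. C4-S1 drops to a single bond, C8-C3 drops to a single bond, C9-C7 drops to a single bond, and C3-C9 rises to a double bond.

What is new in the product? `COC[C@@:4]1(C)[CH2:8][CH:3]=[C:9](Br)[CH2:7][S:1]1` holds a six-membered ring of S1 and five carbons. C4 now bears S1, C8, the methyl group and the methoxymethyl group, and it is a stereocentre as drawn. S1 now bears C4 and C7.

Counted from the separated molecules: electronic energies, gas phase, geometries from B3LYP-D3(BJ)/def2-SVP throughout. From B3LYP/def2-SVP to B3LYP-D3(BJ)/def2-SVP this step's barrier goes from 15.6 kcal/mol to 4.6 kcal/mol: by -11.0 kcal/mol. The moves of 148 steps computed alike in its class have the median -12.4 kcal/mol; eight of ten of those steps lie between -14.7 kcal/mol and -9.6 kcal/mol: this step lies inside that span. The class's median added to the barrier at B3LYP/def2-SVP estimates the barrier at B3LYP-D3(BJ)/def2-SVP for a next step computed alike, 2.8 kcal/mol being the allowance: among the steps counted the allowance covered eight of ten or more. Left as they are, this step's two barriers are 11.0 kcal/mol apart; the sum comes to 3.2 kcal/mol with the median, 1.4 kcal/mol away: within the allowance. The 148 steps counted do not include this step.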